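`COC(OC)[CH2:8][C:3][N:1](C)C`

Notes on this one. Bonds to make and break: H8-C3 forms, H8-C8 breaks. The whole step as drawn is `COC(OC)[CH2:8][C:3][N:1](C)C>>COC(OC)/[CH:8]=[CH:3]\[N:1](C)C`. The step drawn here, read from left to right, is a 1,2-shift of hydrogen in a singlet carbene.

Left side. C3 is the carbene carbon: it carries no hydrogen and is bonded to two atoms, C8 and N1. N1 bears two methyl groups. C8 is a methylene carbon, with H8 and a second hydrogen on it, and its remaining bond runs to a carbon that holds two methoxy groups and one hydrogen.

Right side. The former H8 now sits on C3. C8 keeps its other hydrogen and its bond to the carbon with the two methoxy groups, and N1 stays on C3 with both methyl groups. C8-C3 rises to a double bond. The two methoxy groups, the carbon that holds them and the two methyl groups on N1 are drawn alike on both sides. One bond forms and one breaks, both at the same hydrogen, and H8 moves between two neighbouring carbons, C8 and C3.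

The drawing gives no energies, and it gives no position for the top of the path. Conventions for these notes come next. The level is B3LYP-D3(BJ)/def2-SVP in the gas phase and the energies are given in electronic energy, unless something else is named; a barrier is counted from the minimum at the reactant end of the path. Bond orders are Wiberg bond orders in the IAO basis. Along the path the bonds change in one stage.

Follow the two bonds at H8 along the path, H8-C3 and H8-C8. 7% into the stretch of the path in which the bonds change, the electronic energy at B3LYP-D3(BJ)/def2-SVP in the gas phase stands at 10.5 kcal/mol above the minimum at the reactant end of the path; H8-C3 is 1.79 Å long (bond order 0.06), H8-C8 is 1.12 Å long (0.86).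

Where on the stretch does the transition state for the move of H8 from C8 to C3 lie? The transition state lies at 54% of the stretch of the path in which the bonds change.

How high is the barrier for this move of H8? For the shift from C8 to C3 the calculation gives a 30.1 kcal/mol barrier in electronic energy above the minimum at the reactant end of the path at B3LYP-D3(BJ)/def2-SVP in the gas phase. For the same move of H8, it also gives a 33.3 kcal/mol barrier in electronic energy above the minimum at the reactant end of the path at ωB97M-V/def2-TZVP//B3LYP-D3(BJ)/def2-SVP in the gas phase.

How far have H8-C3 and H8-C8 changed in bond order at the transition state? The two forming and breaking bonds have made 49% of their change in bond order at the transition state, on average: by that measure (under 40% early, over 60% late) it is central; where it lies on the way, in per cent of the stretch, is another measure.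

Now the two bonds at H8 again, H8-C3 and H8-C8, at the top of the path. 54% into the stretch of the path in which the bonds change, the electronic energy at B3LYP-D3(BJ)/def2-SVP in the gas phase stands at 30.1 kcal/mol above the minimum at the reactant end of the path; H8-C3 is 1.32 Å long (bond order 0.44), H8-C8 is 1.33 Å long (0.46). At 54% of that stretch the path is not yet at its end: the energy there lies 64.8 kcal/mol above the minimum at the product end of the path. The step comes with a reaction energy in electronic energy between the minima at the two ends of the path at B3LYP-D3(BJ)/def2-SVP in the gas phase that comes to -34.7 kcal/mol.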